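`O=c1o[cH:8][cH:6][cH:1][c:9]1C(F)(F)F.FC(F)(F)[C:5]#[CH:7]>>O=C1O[C@@H:8]2[CH:6]=[CH:1][C@@:9]1(C(F)(F)F)[C:5](C(F)(F)F)=[CH:7]2`

`O=c1o[cH:8][cH:6][cH:1][c:9]1C(F)(F)F.c1coc([C:5]#[CH:7])n1>>O=C1O[C@@H:8]2[CH:6]=[CH:1][C@@:9]1(C(F)(F)F)[C:5](c1ncco1)=[CH:7]2`

As drawn, from left to right, either reaction is a Diels-Alder reaction of a 2-pyrone with an alkyne.

Same in both: the pyrone, a six-membered lactone ring that runs through the carbonyl carbon, the ring oxygen, C8, C6, C1 and C9. C8, C6 and C1 each carry one hydrogen. C9, next to the carbonyl carbon, carries a trifluoromethyl group. This pyrone is the diene, with C9 and C8 as its two ends. The partner in each case is a terminal alkyne, C5 triple-bonded to C7, with the hydrogen on C7.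

Two bonds form, C9-C5 and C8-C7, and the drawing breaks none. C1-C6 rises to a double bond. C9-C1 and C6-C8 each drop to a single bond. C5-C7 is drawn as a double bond in the product.

The one change is the group on C5. In the trifluoromethyl member it is a trifluoromethyl group, a second one in that reaction. In the oxazol-2-yl member it is a five-membered oxazole ring, joined to C5 through the ring carbon between its oxygen and its nitrogen. In both members this group sits directly on an atom that gains a bond.

Each product is a bridged bicyclic lactone with C8 and C9 as bridgeheads. Three two-atom bridges link them: C6 and C1 with their double bond, C7 and C5 with theirs, and the ring oxygen with the carbonyl carbon.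

A gap is called only where it is larger than 1.0 kcal/mol; the two barriers have one kind of zero: the separated molecules; the numbers compared are electronic energies in the gas phase; the energies at both levels rest on the geometries optimised at B3LYP-D3(BJ)/def2-SVP.

At B3LYP/def2-SVP one finds a barrier of 28.4 kcal/mol for the trifluoromethyl member and of 25.6 kcal/mol for the oxazol-2-yl member; the oxazol-2-yl member's is the lower by 2.8 kcal/mol.

At B3LYP-D3(BJ)/def2-SVP the calculation gives 19.2 kcal/mol for the trifluoromethyl member and 16.3 kcal/mol for the oxazol-2-yl member, a gap of 2.9 kcal/mol with the oxazol-2-yl member as the lower.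

Between B3LYP/def2-SVP and B3LYP-D3(BJ)/def2-SVP the two barriers move by -9.2 kcal/mol (the trifluoromethyl member) and -9.3 kcal/mol (the oxazol-2-yl member); the gap between the two, counted as the oxazol-2-yl member's barrier less the trifluoromethyl member's, changes from -2.8 kcal/mol to -2.9 kcal/mol, by 0.1 kcal/mol.

With 533 pairs of 315 reactions of this class counted, a gap moves by 0.9 kcal/mol in the median where a barrier moves by 9.3 kcal/mol (sizes alone), and by 2.0 kcal/mol or less in eight pairs of ten; 329 of the pairs have a gap that is called at B3LYP/def2-SVP: at B3LYP-D3(BJ)/def2-SVP the order is kept in 238 of these, turned round in 6 and too close to call in 85; this pair is among those counted.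

With a further pair of the class in view, take the gap at B3LYP/def2-SVP as the estimate of the gap at B3LYP-D3(BJ)/def2-SVP, usually to within 2.0 kcal/mol; the barriers themselves move at least twice as far: 9.3 kcal/mol in the median against 0.9 kcal/mol; these numbers are on the change of level alone, not on how true either level is.

This pair's gap moves by 0.1 kcal/mol, within the 2.0 kcal/mol that eight of ten keep; and the order stands: the lower barrier is the oxazol-2-yl member's at B3LYP/def2-SVP and at B3LYP-D3(BJ)/def2-SVP.

How often such an estimate holds was counted on some computed cases of the class; for further cases it may hold less often.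

On the same geometries the more reliable ωB97M-V/def2-TZVP gives barriers of 24.4 kcal/mol for the trifluoromethyl member and 24.4 kcal/mol for the oxazol-2-yl member. By those values the two barriers are too close to rank.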